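Which bonds have to be made and broken when `COC[C:7](COC)=[CH:6][CH2:1][N:2]=[N+:9]=[N-:8]>>COC[C:7](COC)([CH:6]=[CH2:1])[N:8]=[N+:9]=[N-:2]` runs from left to right, and what barrier does that step carry?

The bond to be made is N8-C7, and the bond to be broken is N2-C1. As drawn, from left to right, this step is a [3,3]-sigmatropic shift of an allylic azide (Winstein rearrangement). Let us read the reactant from one end to the other. Its azide group is a chain of three nitrogens, N2, N9 and N8, with the formal positive charge on N9 in the middle and the formal negative charge on the terminal N8. N2 is the nitrogen joined to carbon: it sits on C1, a methylene carbon. C1 is joined to C6, which bears one hydrogen, and C6 is double-bonded to C7. C7 bears no hydrogen; its two other substituents are identical methoxymethyl groups, each a methylene linked through oxygen to a methyl group. The atoms that have to meet, N8 and C7, are the two ends of the chain C7, C6, C1, N2, N9, N8, and the bond to be broken lies in the middle of that chain.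

Along the carbon part, C6-C7 drops to a single bond and C1-C6 rises to a double bond. N2-N9 and N9-N8 are drawn as double bonds on both sides of the arrow. What is new in the product is this: C7 is a quaternary carbon bearing N8, C6 and the two methoxymethyl groups; C6 and C1 make up a vinyl group with C1 as its methylene end; and N2 is the terminal nitrogen of the azide, with the formal negative charge.

Both barriers are electronic energies in the gas phase, counted from the reactant at its lowest located minimum, on geometries from B3LYP-D3(BJ)/def2-SVP. From B3LYP-D3(BJ)/def2-SVP to ωB97M-V/def2-TZVP this step's barrier goes from 24.3 kcal/mol to 26.1 kcal/mol: by +1.8 kcal/mol. Its class, 54 steps computed alike, has a median of +2.5 kcal/mol for that change, with eight of ten from +2.2 kcal/mol to +3.3 kcal/mol: this step lies under the lower end of that span. For a next step of this class computed alike: add the class's median to the barrier at B3LYP-D3(BJ)/def2-SVP and allow for 0.8 kcal/mol: in eight of ten or more of these steps the sum lay that near the barrier at ωB97M-V/def2-TZVP. For this step the sum is 26.8 kcal/mol and the barrier at ωB97M-V/def2-TZVP 26.1 kcal/mol: 0.7 kcal/mol apart, within the allowance; that allowance is the span's longer side: a step can lie beyond the nearer end of the span and within the allowance; taken as it is, the barrier at B3LYP-D3(BJ)/def2-SVP misses that at ωB97M-V/def2-TZVP by 1.8 kcal/mol; this step is itself among the 54 steps counted.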